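The groups beside the moving bond belong to a pyrazole ring and an isoxazole ring, joined in `[c:6]1(-[c:5]2cc(Nc3ccc(-n4nc(nc4)C)cc3)nc[cH:9]2)[c:8]([cH:11]on1)-[c:4]1[c:2]([CH3:7])n[nH][c:1]1[CH3:3]`. Around C8-C4, C2 bears a methyl group, C1 bears a methyl group, C6 bears an aryl ring and C11 bears a hydrogen. C1 stands beside the ring nitrogen that carries hydrogen and C2 beside the bare ring nitrogen, while on the other ring C11 is bonded to the ring oxygen and C6 to the ring nitrogen. The aryl ring on C6 is a pyridine attached at C5, and its far side carries an amino bridge to a benzene ring that ends in a methyl-bearing triazole. The step is a rotation about the bond between two aromatic rings, through the plane. Going through the plane brings C6 past C1 and C11 past C2. OrbMol v2 (a neural network potential) yielded the energies and geometries. H3 and H7 belong to the methyl groups on C1 and C2, and C9 is a pyridine carbon bonded to C5. The drawing fixes the connections alone, and the angle between the rings stays open. How far from the plane do the rings lie at the ends of the motion, and how far at the top? Which atoms meet on each edge of the passage, and how tight do those contacts become? Does the bond C8-C4 stretch, and does the angle at C8 open? Does the rest of the molecule stay still or take part? What does the passage cost, and where does the end lie against the start? At the top of the barrier the twist about C8-C4 comes to 2°; it is about 60° in the starting form and about 55° in the final form. At the top of the barrier the torsion C6-C8-C4-C2 comes to -178°. At the top of the barrier, where C6 meets C1, C9···H3 is down to 2.60 Å. On the edge where C11 faces C2, the closest contact at the top of the barrier is H11···H7 at 2.20 Å. C8-C4 goes from 1.46 Å through 1.47 Å at the top of the barrier to 1.46 Å. The angle C6-C8-C4 reads 133° at the top of the barrier, against 128° in the starting form and 128° in the final form. The potential imitates ωB97M-V with def2-TZVPD. The group joined through C5-C6 turns as well. Gas-phase electronic energy is meant, counted from the first minimum. The passage requires a climb of 9.7 kcal/mol to the saddle point. One initial conformer stands behind the barrier. The end lies 3.2 kcal/mol above the start, and the profile gives 6.5 kcal/mol for the reverse step. The passage with C6 facing C2 was not computed.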